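Start with what sits on the reacting atoms in `FC(F)(F)[C:5]#[CH:1].Cl[B:7](Cl)[Cl:4]>>FC(F)(F)/[C:5](=[CH:1]/[Cl:4])[B:7](Cl)Cl`: C5 bears the trifluoromethyl group, C1 bears a hydrogen, and B7 bears three chlorines, one of them labelled Cl4. As drawn, from left to right, this step is a haloboration of an alkyne, boron and the halogen adding to one side over four centres. What are the two molecules? One is a terminal alkyne, with C5 and C1 joined by a triple bond; the other is boron trichloride, a neutral molecule in which boron has no fourth partner. Which bonds must change? C5-B7 forms, which places boron on the carbon that holds the trifluoromethyl group. C1-Cl4 forms, which places a chlorine on the terminal carbon. B7-Cl4 breaks, and Cl4 passes from boron to C1. The C5-C1 triple bond of the alkyne is drawn as a double bond in the product. What do you find on that double bond? C5 holds the trifluoromethyl group and B7, which now bears two chlorines; C1 holds Cl4 and its hydrogen. The drawing places Cl4 and B7 on the same side of the double bond.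

Every structure stays as optimised in the gas phase; a solvent model changes the energy alone; each barrier stands above the separated molecules; every barrier here is an electronic energy at B3LYP-D3(BJ)/def2-SVP. For this step a barrier of 18.0 kcal/mol in the gas phase stands beside one of 14.5 kcal/mol in a conductor-like polarizable continuum model of acetonitrile: the change of medium shifts the barrier by -3.5 kcal/mol. With 56 steps of this class counted, the median of the shifts is -3.3 kcal/mol, and -5.6 kcal/mol to -1.0 kcal/mol is the span of eight in ten; this step belongs to those counted and lies within that span. Where a further step of this class comes in, to get the barrier in the conductor-like model of acetonitrile, take 3.3 kcal/mol off the one in the gas phase; the margin that goes with the estimate is 2.3 kcal/mol, the span's greatest distance from the median; the margin is as wide as the shift scatters in the class and says nothing of a model's accuracy; at 2.3 kcal/mol the margin is over half of the median's 3.3 kcal/mol: the rule says which way the barrier shifts rather than how far. For the step at hand, 18.0 kcal/mol less 3.3 kcal/mol gives 14.7 kcal/mol; computed in the conductor-like model of acetonitrile, the barrier is 14.5 kcal/mol; the gap, 0.2 kcal/mol, lies inside the margin; with nothing taken off the gap would be 3.5 kcal/mol.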